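Question: given only the drawn structures of `N/N=C(\O)[N:5]1[CH2:3][CH2:6]1` and `C=[N+]([CH2-])/C(O)=N/N`, how high is the barrier for opening the ring, how long is the breaking bond at the saddle point, and where along the path does that saddle point lie?

The forecaster thought at once of an electrocyclic opening. As drawn, the reactant holds a ring of three atoms, N5, C3 and C6, and the nitrogen carries a carbon that bears a hydroxyl group and a hydrazone-type nitrogen. In the product C3-C6 breaks, N5 has a formal positive charge and C3 a formal negative one. The forecaster pictured the electron pair of the ring bond spreading over the three atoms. It reasoned that the two methylene groups would have to rotate as the bond stretches.

The forecaster argued that the group on N5 could take up some electron density from the ring nitrogen, and it thought that this would also tie up the lone pair needed for the opening. To the forecaster, the negative charge on C3 would find no support, since both ring carbons carry only hydrogens. The product was therefore expected to lie high above the closed ring. The forecaster concluded that the saddle point should look like the product, that the breaking bond should be stretched beyond a normal single bond, and that the rotation of the methylene groups should be largely done there. For the barrier it guessed a value that it thought typical of unsubstituted rings of this kind, and it expected only a slight lowering by the nitrogen substituent.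

Now the answer from the calculation, beginning with geometry. The optimised closed ring has a C3-C6 distance of 1.49 Å at the reactant end of the path. The saddle point, identified by a single imaginary frequency of 576i cm-1, shows a C3-C6 distance of 2.06 Å at the transition state. The forecast of 2.05 Å for C3-C6 was 0.01 Å too short, which counts as a hit.

The next question is how the electrons are shared among the three reacting atoms at that point. A word on definitions: the bond orders are of Wiberg's kind, in the IAO basis and the charges are IAO charges, at B3LYP-D3(BJ)/def2-SVP. The breaking bond keeps a C3-C6 bond order of 0.66 at the transition state. The two bonds to nitrogen show a C3-N5 bond order of 1.22 and a C6-N5 bond order of 1.13. On the carbon drawn as the anion the analysis finds a charge of -0.15 e on C3 at the reactant end of the path and then a charge of -0.17 e on C3 at the transition state. The other methylene carbon has a charge of -0.16 e on C6 at the reactant end of the path and a charge of -0.32 e on C6 at the transition state. Along the path itself, the path has a single stage. Counted on the ring bond, C3-C6 stands at 54% of its change in bond order at the transition state. On the place of the saddle point, the blind forecast that the transition state would be late does not hold: the transition state is central.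

What remains is the energy. The convention is this: unless something else is named, an energy here is an electronic energy at ωB97M-V/def2-TZVP on geometries from B3LYP-D3(BJ)/def2-SVP in the gas phase, and a barrier is counted from the minimum at the reactant end of the path. The opened product lies at a reaction energy of 32.5 kcal/mol in electronic energy between the minima at the two ends of the path at ωB97M-V/def2-TZVP//B3LYP-D3(BJ)/def2-SVP in the gas phase. The climb to the saddle point comes out as a barrier of 50.3 kcal/mol in electronic energy above the minimum at the reactant end of the path at ωB97M-V/def2-TZVP//B3LYP-D3(BJ)/def2-SVP in the gas phase. Against that figure, the blind forecast of 38.0 kcal/mol for the barrier in electronic energy above the minimum at the reactant end of the path at ωB97M-V/def2-TZVP//B3LYP-D3(BJ)/def2-SVP in the gas phase was 12.3 kcal/mol too low.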